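Which bonds have to be made and broken, named by their atom labels, in `[CH:8]#[N+:4][CH2-:5].O=C(c1ccco1)[CH:7]=[CH2:1]>>O=C(c1ccco1)[C@H:7]1[CH2:5][N:4]=[CH:8][CH2:1]1`, and where does this step stand among others of its class? The step drawn here, read from left to right, is a 1,3-dipolar cycloaddition of a nitrile ylide to an alkene. Two bonds form: C8-C1 is a new bond from the ylide carbon C8 to the alkene's methylene end C1, and C5-C7 is a new bond from the ylide's methylene carbon C5 to C7. C1-C7 drops to a single bond. The carbon-nitrogen triple bond of the ylide is drawn as a double bond in the product, and no link between two atoms is gone. The left side holds two molecules. The nitrile ylide is a chain of three heavy atoms: C8 carries one hydrogen and is triply bonded to N4, which bears the formal positive charge, and N4 is singly bonded to C5, which bears the formal negative charge. The alkene is also a ketone: its carbonyl carbon is bonded to a furan ring, at the ring carbon next to the ring oxygen, and to C7, which carries one hydrogen and is doubly bonded to C1. The right side holds one neutral molecule, a five-membered ring of C7, C5, N4, C8 and C1. C7 bears the ketone group as the ring's substituent and is drawn as a stereocentre.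

Both levels are run on one set of geometries, from B3LYP-D3(BJ)/def2-SVP; by reaction energy is meant the difference between the separate, relaxed molecules of the two sides; electronic energies in the gas phase are used throughout. This step's reaction energy reads -73.8 kcal/mol at M06-2X/def2-TZVP and -77.1 kcal/mol at ωB97M-V/def2-TZVP, a shift of -3.3 kcal/mol. For this class (262 counted steps), the shift has a median of -3.8 kcal/mol, eight of ten from -4.3 kcal/mol to -3.4 kcal/mol; this step is among those counted and lies over that span. With a further step of this class in hand, the class's rule gives that step's reaction energy at ωB97M-V/def2-TZVP as the one at M06-2X/def2-TZVP less 3.8 kcal/mol; 0.5 kcal/mol is the margin, that span's farthest reach from its median; such a margin covers the move from one level to the other and says nothing of the error left at the second. Applied to this step, the rule turns -73.8 kcal/mol into -77.6 kcal/mol (less 3.8 kcal/mol), against -77.1 kcal/mol at ωB97M-V/def2-TZVP, a gap of 0.5 kcal/mol, inside the margin; since the margin is the span's longer side, a step beyond the end nearer the median can still lie inside it.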